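On seeing the structures, the forecaster thought of an addition in which both halves of methanol are delivered in one motion. The reaction is `C[OH:3].[H]/[N:7]=[NH+:5]/[O-:8]>>C[O:3][NH:7][NH:5][OH:8]`. As drawn, the alcohol oxygen O3 ends up on the terminal nitrogen N7, and the hydrogen H3 that it carried ends up on the oxide oxygen O8. N7-O3 forms, O8-H3 forms, and O3-H3 breaks. N5 carries the formal positive charge and O8 the formal negative one. For the names used from here on, partner A is `[H]/[N:7]=[NH+:5]/[O-:8]`, which bears N5, N7 and O8, and partner B is `C[OH:3]`, which bears O3 and H3.

The forecaster reasoned that N7 should pull strongly on the lone pair of O3. It reasoned too that O8 should be a strong base toward H3. The forecaster argued that the two pulls would reinforce each other, so that the barrier should stay below that of a plain azo compound. Against this, the forecaster thought that the small ring would cramp the angle of the proton transfer, and that breaking the pi system while N7 pyramidalises would cost something. For the geometry, the forecaster expected the new bond to N7 to be stretched beyond its product length yet already clearly bonding. The forecaster assumed that the proton would trail the attack of O3, so that the old bond to H3 should be only mildly stretched. A new bond partly made and a proton just starting to move would, to the forecaster, mean a balanced saddle point between the two ends.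

Now the geometry from the calculation. At the saddle point the reacting atoms N7, N5, O8, H3 and O3 form a ring of five atoms, and the optimised structure carries a single imaginary frequency of 771i cm-1. The contact between the alcohol oxygen and the terminal nitrogen comes out as N7-O3 at 2.04 Å at the transition state, against N7-O3 at 1.46 Å at the product end of the path. The blind forecast of 1.80 Å for N7-O3 at the transition state came out 0.24 Å too short. The next question is where H3 sits. The bond that methanol gives up starts as O3-H3 at 0.97 Å at the reactant end of the path, and the saddle point has O3-H3 at 1.42 Å at the transition state. On this second length, the forecast of 1.12 Å for O3-H3 came out 0.30 Å too short. On the other side of the hydrogen, O8-H3 at the transition state, 1.10 Å, is shorter than O3-H3, 1.42 Å. The motion along the imaginary mode can be split among the three bonds: of the stretching of the three forming and breaking bonds in the imaginary mode, O3-H3 makes up 64%, and of the stretching of the three forming and breaking bonds in the imaginary mode, N7-O3 makes up 3%.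

How high is the climb? For what follows, the level is ωB97M-V/def2-TZVP//B3LYP-D3(BJ)/def2-SVP in the gas phase and the energies are given in electronic energy, unless something else is named; a barrier is counted from the separated molecules. A look at the two partners separately helps to see where the energy goes: the 25.8 kcal/mol of electronic energy to distort partner A, the 50.8 kcal/mol of electronic energy to distort partner B and the electronic interaction energy of -41.5 kcal/mol between them add up to the barrier of 35.1 kcal/mol in electronic energy above the separated molecules at B3LYP-D3(BJ)/def2-SVP in the gas phase. With the geometry kept and the method changed, M06-2X yields a barrier in electronic energy above the separated molecules at M06-2X/def2-TZVP//B3LYP-D3(BJ)/def2-SVP in the gas phase that comes to 44.4 kcal/mol. The reference value of this text is a barrier in electronic energy above the separated molecules at ωB97M-V/def2-TZVP//B3LYP-D3(BJ)/def2-SVP in the gas phase that comes to 43.1 kcal/mol. As to the height, the blind forecast of 18.0 kcal/mol for the barrier in electronic energy above the separated molecules at ωB97M-V/def2-TZVP//B3LYP-D3(BJ)/def2-SVP in the gas phase came out 25.1 kcal/mol too low.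

What remains is how far along the saddle point lies. Here bond orders are Wiberg bond orders in the IAO basis, at B3LYP-D3(BJ)/def2-SVP. By that count, N7-O3 has made 45% of its change in bond order at the transition state, while O3-H3 has made 63% of its change in bond order. For the bond that O8 makes to the hydrogen, O8-H3 has made 64% of its change in bond order. The guess that the proton would trail the attack of O3 does not hold: by these bond orders, the proton transfer is ahead. Over all three, on average the three forming and breaking bonds stand at 57% of their change in bond order. The blind forecast that the transition state would be central holds: the saddle point is central.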